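`CC(C)=C/N=[C:1](/N)[C:2]#[N:3]`

What is the barrier of this cyano-to-isocyano rearrangement at each of two levels of calculation, where does the step stand among steps of its kind, and what allowance does that leave for a next such step? As drawn, C1 of the reactant `CC(C)=C/N=[C:1](/N)[C:2]#[N:3]` bears an amino group, a double bond to the imine nitrogen and the cyano group, whose carbon C2 is joined to N3 by a triple bond; the imine nitrogen in turn bears a methine carbon, double-bonded to a carbon with two methyl groups. The product is `CC(C)=C/N=[C:1](/N)[N+:3]#[C-:2]`. A carbon-nitrogen bond forms and a carbon-carbon bond breaks: this pattern the step shares with the other members of its class, steps that start from one molecule, all from two public data sets, all recomputed alike. The sorting looks at the changing bonds and at which of them share an atom, at nothing beyond in the molecule; the members hold up to 10 non-hydrogen atoms. The reactant and the product are isomers, and all three reacting atoms lie in the one cyano unit and its point of attachment. C1-C2 breaks and C1-N3 forms in the same step. N3, a terminal atom in the reactant that bears C2 alone, takes up the new bond to C1. At the saddle point C1, C2 and N3 are the three atoms of a ring. In the product C1 bears N3 of an isocyano group; N3 carries a formal positive charge, and C2, now terminal and bonded to N3 alone, carries a formal negative charge. Barriers from the minimum at the reactant end of the path, in electronic energy, in the gas phase, on geometries optimised at B3LYP-D3(BJ)/def2-SVP. -0.2 kcal/mol: by so much this step's barrier moves from M06-2X/def2-TZVP, 48.0 kcal/mol, to ωB97M-V/def2-TZVP, 47.8 kcal/mol. Its class, 297 steps computed alike, has a median of -0.6 kcal/mol for that change, with eight of ten from -1.4 kcal/mol to +2.3 kcal/mol: this step lies inside that span. The class moves by -0.6 kcal/mol in the median, by less than its allowance; on a single step the median may help or not; the barrier at ωB97M-V/def2-TZVP of a next step computed alike is estimated by its barrier at M06-2X/def2-TZVP with the class's median added, give or take 2.9 kcal/mol: the sum lay that near in eight of ten or more of the steps counted. Taken as it is, this step's barrier at M06-2X/def2-TZVP misses the one at ωB97M-V/def2-TZVP by 0.2 kcal/mol; with the median added it reads 47.4 kcal/mol and misses by 0.4 kcal/mol: within the allowance; for this one step adding the median widens the miss. This step belongs to the 297 steps counted.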